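`COc1cccc([C:2](=O)[O:4][N-:5][C:8](=O)[CH3:1])c1`

I start with what is drawn. N5 carries the negative charge. On one side N5 holds an acetyl group, with C8 as its carbonyl carbon and C1 as its methyl carbon. On the other side N5 holds O4. O4 is the single-bonded oxygen of an ester unit, and the carbonyl carbon of that unit is C2. C2 sits on a benzene ring, and the ring bears a methoxy group meta to C2.

I write the whole thing down: `COc1cccc([C:2](=O)[O:4][N-:5][C:8](=O)[CH3:1])c1>>COc1cccc([C:2](=O)[O-:4])c1.O=[C:8]=[N:5][CH3:1]`.

As drawn, from left to right, this step is a Lossen rearrangement of an O-acyl hydroxamate anion to an isocyanate and a carboxylate ion.

Now I read the bonds. N5-O4 breaks. C1-C8 breaks. C1-N5 forms. The methyl group moves from C8 to N5. C8-N5 rises to a double bond, and C8 ends as the central carbon of the isocyanate. The other fragment is a carboxylate, with the negative charge drawn on O4.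

What should this cost? The forecaster pictured N5-O4 as the weak point of the molecule. The forecaster reasoned that methyl was a poor migrator because it could not stabilize the partial positive charge at the migrating carbon. That should raise the barrier. The meta methoxy group should make the carboxylate a slightly better leaving group and lower the barrier a little.

And what should the step release? The forecaster expected a strongly downhill reaction. It reasoned that a weak nitrogen-oxygen single bond was traded for a carbon-nitrogen double bond. The charge should also move onto a well-stabilized carboxylate.

Now I need numbers. Energies are given in electronic energy at ωB97M-V/def2-TZVP//B3LYP-D3(BJ)/ma-def2-SVP (with p functions on hydrogen) in a conductor-like polarizable continuum model of water, unless something else is named, and a barrier is counted from the reactant at its lowest located minimum; the geometries were optimised in that medium too.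

I fix the reference value first. The calculation finds a 29.1 kcal/mol barrier in electronic energy above the reactant at its lowest located minimum at ωB97M-V/def2-TZVP//B3LYP-D3(BJ)/ma-def2-SVP (with p functions on hydrogen) in a conductor-like polarizable continuum model of water.

The blind forecast of 26.0 kcal/mol for the barrier in electronic energy above the reactant at its lowest located minimum at ωB97M-V/def2-TZVP//B3LYP-D3(BJ)/ma-def2-SVP (with p functions on hydrogen) in a conductor-like polarizable continuum model of water lies 3.1 kcal/mol under the calculated value.

I go through the kinds of energy one at a time. Zero-point energy comes first, and I write a 26.2 kcal/mol barrier in electronic energy with zero-point energy above the reactant at its lowest located minimum at ωB97M-V/def2-TZVP//B3LYP-D3(BJ)/ma-def2-SVP (with p functions on hydrogen) in a conductor-like polarizable continuum model of water. Enthalpy comes next, with a 26.8 kcal/mol barrier in enthalpy above the reactant at its lowest located minimum at ωB97M-V/def2-TZVP//B3LYP-D3(BJ)/ma-def2-SVP (with p functions on hydrogen) in a conductor-like polarizable continuum model of water.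

The next quantity is the one a rate expression takes up, the height of the saddle point with the thermal and entropy terms counted in. The harmonic treatment gives a 24.6 kcal/mol barrier in free energy (harmonic, 1 atm) above the reactant at its lowest located minimum at ωB97M-V/def2-TZVP//B3LYP-D3(BJ)/ma-def2-SVP (with p functions on hydrogen) in a conductor-like polarizable continuum model of water. I change the treatment of the low modes and note a 25.2 kcal/mol barrier in free energy (low modes after Grimme, 1 atm) above the reactant at its lowest located minimum at ωB97M-V/def2-TZVP//B3LYP-D3(BJ)/ma-def2-SVP (with p functions on hydrogen) in a conductor-like polarizable continuum model of water. I change the standard state too, and the two treatments give a 24.6 kcal/mol barrier in free energy (harmonic, 1 M) above the reactant at its lowest located minimum at ωB97M-V/def2-TZVP//B3LYP-D3(BJ)/ma-def2-SVP (with p functions on hydrogen) in a conductor-like polarizable continuum model of water and a 25.2 kcal/mol barrier in free energy (low modes after Grimme, 1 M) above the reactant at its lowest located minimum at ωB97M-V/def2-TZVP//B3LYP-D3(BJ)/ma-def2-SVP (with p functions on hydrogen) in a conductor-like polarizable continuum model of water.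

Now I keep the geometries and change the method. On the geometries optimised at B3LYP-D3(BJ)/ma-def2-SVP (with p functions on hydrogen), the saddle point's and those of the minima on both sides, the barrier in electronic energy above the reactant at its lowest located minimum in a conductor-like polarizable continuum model of water comes to 28.0 kcal/mol at B3LYP-D3(BJ)/ma-def2-SVP (with p functions on hydrogen), 24.6 kcal/mol at B3LYP-D3(BJ)/def2-TZVP, 30.0 kcal/mol at M06-2X/def2-TZVP, 28.8 kcal/mol at ωB97X-D/def2-TZVP and 29.1 kcal/mol at ωB97M-V/def2-TZVP.

The medium is my last check on the barrier. Going from the gas phase to a conductor-like polarizable continuum model of water at B3LYP-D3(BJ)/ma-def2-SVP (with p functions on hydrogen), both on the geometries optimised in a conductor-like polarizable continuum model of water, in electronic energy, moves the barrier, counted from the reactant at its lowest located minimum, by 0.3 kcal/mol, which counts as about the same. I try a second medium. Going from the gas phase to a conductor-like polarizable continuum model of acetonitrile at B3LYP-D3(BJ)/ma-def2-SVP (with p functions on hydrogen), both on the geometries optimised in a conductor-like polarizable continuum model of water, in electronic energy, moves the barrier, counted from the reactant at its lowest located minimum, by 0.4 kcal/mol, which counts as about the same. I try a third. Going from the gas phase to a conductor-like polarizable continuum model of dichloromethane at B3LYP-D3(BJ)/ma-def2-SVP (with p functions on hydrogen), both on the geometries optimised in a conductor-like polarizable continuum model of water, in electronic energy, moves the barrier, counted from the reactant at its lowest located minimum, by 0.5 kcal/mol, which counts as about the same.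

Where does the step lead? The path ends with a reaction energy in electronic energy between the minima at the two ends of the path at ωB97M-V/def2-TZVP//B3LYP-D3(BJ)/ma-def2-SVP (with p functions on hydrogen) in a conductor-like polarizable continuum model of water that comes to -31.0 kcal/mol. I also note a reaction energy in electronic energy between the minima at the two ends of the path at B3LYP-D3(BJ)/ma-def2-SVP (with p functions on hydrogen) in a conductor-like polarizable continuum model of water that comes to -35.3 kcal/mol. The fragments apart have a reaction energy in electronic energy between the separate, relaxed molecules of the two sides at ωB97M-V/def2-TZVP//B3LYP-D3(BJ)/ma-def2-SVP (with p functions on hydrogen) in a conductor-like polarizable continuum model of water that comes to -26.5 kcal/mol.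

The blind forecast of -35.0 kcal/mol for the reaction energy in electronic energy between the separate, relaxed molecules of the two sides at ωB97M-V/def2-TZVP//B3LYP-D3(BJ)/ma-def2-SVP (with p functions on hydrogen) in a conductor-like polarizable continuum model of water lies 8.5 kcal/mol under the calculated value.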